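What stands on the reacting atoms? The drawing settles that: `C/[CH:1]=[CH:9]/[CH:3]=[CH2:8].Fc1cccc(C[CH:4]=[O:5])c1>>C[C@@H:1]1[CH:9]=[CH:3][CH2:8][C@H:4](Cc2cccc(F)c2)[O:5]1`. C1 carries a methyl group and C8 is a bare methylene end of the diene. C4 is an aldehyde carbon, bearing one hydrogen and a methylene that links it to a fluorinated benzene ring. The step drawn here, read from left to right, is a hetero-Diels-Alder reaction of a diene with a heterodienophile.

Which bonds have to change? Two bonds form, C8-C4 and C1-O5, and a ring of six atoms with one oxygen closes. C4-O5 drops to a single bond, C3-C9 rises to a double bond, and C8-C3 and C9-C1 each drop to a single bond.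

What could be said of the energies from these structures alone? The forecaster reasoned that the methyl group on C1 would make the diene a better partner for the carbonyl. The forecaster reasoned that the methylene next to C4 would keep the ring from conjugating with the carbonyl. The forecaster judged the aldehyde unactivated with only a mild inductive pull from the ring. For the overall change, the forecaster reasoned that swapping two double-bond links for two new single bonds would release energy. It expected less release than in an all-carbon case because of the strong carbonyl double bond and the lost conjugation of the diene.

Now the test needs a convention: unless something else is named, barriers are counted from the separated molecules and given in electronic energy, in the gas phase, at ωB97M-V/def2-TZVP//B3LYP-D3(BJ)/def2-SVP. The saddle point stands at a 20.4 kcal/mol barrier above the separated molecules, in electronic energy at ωB97M-V/def2-TZVP//B3LYP-D3(BJ)/def2-SVP in the gas phase. The blind forecast of 25.0 kcal/mol for the barrier in electronic energy above the separated molecules at ωB97M-V/def2-TZVP//B3LYP-D3(BJ)/def2-SVP in the gas phase proved 4.6 kcal/mol too high.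

Is that the only honest starting point? The two partners also form a complex, and the calculation has a 23.6 kcal/mol barrier above the complex of the two partners, in electronic energy at ωB97M-V/def2-TZVP//B3LYP-D3(BJ)/def2-SVP in the gas phase. How far apart do the two zeros lie? Counted from the complex of the two partners the barrier in electronic energy at B3LYP-D3(BJ)/def2-SVP in the gas phase is 6.0 kcal/mol higher than counted from the separated molecules. One caution: in a basis of this size each partner borrows the other's basis functions once the two are close, which lowers the complex and the transition state by a few kcal/mol against the separated molecules (basis-set superposition).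

What does the same saddle point give under other methods? With the saddle point and the minima on both sides kept as optimised at B3LYP-D3(BJ)/def2-SVP, the barrier in electronic energy above the separated molecules in the gas phase comes to 13.4 kcal/mol at B3LYP-D3(BJ)/def2-SVP, 18.8 kcal/mol at M06-2X/6-311+G(d,p), 11.7 kcal/mol at PBE0-D3(BJ)/def2-SVP, 16.2 kcal/mol at PBE0-D3(BJ)/def2-TZVP and 20.4 kcal/mol at ωB97M-V/def2-TZVP. How far does each departure from the geometry's own method move the barrier? Going from B3LYP-D3(BJ)/def2-SVP to M06-2X/6-311+G(d,p)//B3LYP-D3(BJ)/def2-SVP, in electronic energy in the gas phase, raises the barrier, counted from the separated molecules, by 5.4 kcal/mol. Next, going from B3LYP-D3(BJ)/def2-SVP to PBE0-D3(BJ)/def2-SVP//B3LYP-D3(BJ)/def2-SVP, in electronic energy in the gas phase, lowers the barrier, counted from the separated molecules, by 1.7 kcal/mol. Then, going from B3LYP-D3(BJ)/def2-SVP to PBE0-D3(BJ)/def2-TZVP//B3LYP-D3(BJ)/def2-SVP, in electronic energy in the gas phase, raises the barrier, counted from the separated molecules, by 2.8 kcal/mol.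

What does a surrounding continuum do? Going from the gas phase to a conductor-like polarizable continuum model of toluene at B3LYP-D3(BJ)/def2-SVP, in electronic energy, raises the barrier, counted from the separated molecules, by 1.3 kcal/mol, and going from the gas phase to the SMD (solvation model based on density) continuum model of toluene at B3LYP-D3(BJ)/def2-SVP, in electronic energy, raises the barrier, counted from the separated molecules, by 2.1 kcal/mol. A second pair of models remains: going from the gas phase to a conductor-like polarizable continuum model of acetonitrile at B3LYP-D3(BJ)/def2-SVP, in electronic energy, raises the barrier, counted from the separated molecules, by 2.3 kcal/mol, and going from the gas phase to the SMD (solvation model based on density) continuum model of acetonitrile at B3LYP-D3(BJ)/def2-SVP, in electronic energy, raises the barrier, counted from the separated molecules, by 2.7 kcal/mol.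

Where does the step lead? The step ends at a -30.0 kcal/mol reaction energy between the separate, relaxed molecules of the two sides, in electronic energy at ωB97M-V/def2-TZVP//B3LYP-D3(BJ)/def2-SVP in the gas phase. The blind forecast of -17.0 kcal/mol for the reaction energy in electronic energy between the separate, relaxed molecules of the two sides at ωB97M-V/def2-TZVP//B3LYP-D3(BJ)/def2-SVP in the gas phase proved 13.0 kcal/mol too high. The path spans a -21.4 kcal/mol reaction energy between the minima at the two ends of the path, in electronic energy at ωB97M-V/def2-TZVP//B3LYP-D3(BJ)/def2-SVP in the gas phase. The geometry's own method gives a -18.5 kcal/mol reaction energy between the minima at the two ends of the path, in electronic energy at B3LYP-D3(BJ)/def2-SVP in the gas phase.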